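Two bonds have to be made and two broken in `[H]/N=[CH:4]\C.C=[CH:7][O:2]C>>[H]/N=[C:4](\C)[O:2]C.C=[CH2:7]`: C7-H4 and O2-C4 form, and C4-H4 and C7-O2 break. Each side of the reaction holds two molecules. In `[H]/N=[CH:4]\C`, C4 carries H4, a methyl group and a double bond to nitrogen, and that nitrogen bears one hydrogen. In `C=[CH:7][O:2]C`, C7 carries O2 and a double bond to a methylene end, and O2 bears a methyl group. On the right, C4 has exchanged H4 for O2, the methyl group stays on O2 and the carbon-nitrogen double bond stays in place: this is `[H]/N=[C:4](\C)[O:2]C`. C7 has exchanged O2 for H4 and keeps its double bond to the methylene end, which leaves `C=[CH2:7]`. H4 thus passes from C4 to C7, and O2 passes from C7 to C4, in opposite directions between the same two carbons. Nitrogen, the methyl groups and the methylene end take part in none of the four changes. The reacting atoms C4, H4, C7 and O2 form a ring of four atoms at the transition state. Two things cannot be read off the drawing: where on the path that transition state lies and how high it stands.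

Two conventions apply to all that comes next. The bond orders are of Wiberg's kind, in the IAO basis. Barriers are counted from the complex of the two partners; unless something else is named they are given in electronic energy, in the gas phase, at B3LYP-D3(BJ)/def2-SVP. Following the path from the reactant end, the atoms to look at are H4 and C7, and O2 and C4. 2% into the stretch of the path in which the bonds change, the electronic energy at B3LYP-D3(BJ)/def2-SVP in the gas phase stands at 24.0 kcal/mol above the complex of the two partners; C7-H4 is 2.04 Å long (bond order 0.02), O2-C4 is 2.08 Å long (0.10), C4-H4 is 1.10 Å long (0.90), C7-O2 is 1.38 Å long (0.99).

Where does the transition state lie? The transition state lies at 52% of the stretch of the path in which the bonds change. What lengths and bond orders do the four changing bonds have at that place? 52% into the stretch of the path in which the bonds change, the electronic energy at B3LYP-D3(BJ)/def2-SVP in the gas phase stands at 86.9 kcal/mol above the complex of the two partners; C7-H4 is 1.27 Å long (bond order 0.58), O2-C4 is 1.69 Å long (0.55), C4-H4 is 1.58 Å long (0.26), C7-O2 is 1.54 Å long (0.72). How high is that saddle point? It carries an 86.9 kcal/mol barrier in electronic energy above the complex of the two partners at B3LYP-D3(BJ)/def2-SVP in the gas phase. A second calculation gives a 93.4 kcal/mol barrier in electronic energy above the complex of the two partners at ωB97M-V/def2-TZVP//B3LYP-D3(BJ)/def2-SVP in the gas phase. How far have the four bonds come there, counted by bond order? The four forming and breaking bonds have made 54% of their change in bond order at the transition state, on average: by that measure (under 40% early, over 60% late) it is central; where it lies on the way, in per cent of the stretch, is another measure. Along the path the bonds change in one stage.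

Past the transition state, the atoms to look at are again H4 and O2, with C7 and C4 as their partners. 96% into the stretch of the path in which the bonds change, the electronic energy at B3LYP-D3(BJ)/def2-SVP in the gas phase stands at 30.5 kcal/mol above the complex of the two partners; C7-H4 is 1.10 Å long (bond order 0.94), O2-C4 is 1.40 Å long (0.97), C4-H4 is 2.07 Å long (0.01), C7-O2 is 1.97 Å long (0.12). The point at 96% of that stretch is not the path's end: its energy stands 43.4 kcal/mol above the minimum at the product end of the path. The calculation gives a reaction energy in electronic energy between the minima at the two ends of the path at B3LYP-D3(BJ)/def2-SVP in the gas phase that comes to -12.9 kcal/mol.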